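`O=Cc1cccc([C:8]#[N+:5][S-:6])c1.Br[C:1]#[CH:7]>>O=Cc1cccc(-[c:8]2[n:5][s:6][cH:7][c:1]2Br)c1`

`O=Cc1cccc([C:8]#[N+:5][S-:6])c1.Cl[C:1]#[CH:7]>>O=Cc1cccc(-[c:8]2[n:5][s:6][cH:7][c:1]2Cl)c1`

Read from left to right, both reactions drawn here are of one class: each is a 1,3-dipolar cycloaddition of a nitrile sulfide to an alkyne.

One atom changes between the two drawings: the halogen on the alkyne, bromine in the bromo member and chlorine in the chloro member. Everything else is common to both. The nitrile sulfide partner is a benzene ring with an aldehyde group and, meta to it, the dipole unit: C8 is triple-bonded to N5, and N5 is bonded to S6, with a formal plus charge on N5 and a formal minus charge on S6. The alkyne partner is a two-carbon molecule, with C1 triple-bonded to C7; C1 bears the halogen and C7 bears a hydrogen. In both members two bonds form: C8-C1 and S6-C7. No bond breaks as drawn; C8-N5 and C1-C7 stay in place as bonds of the new ring. The halogen sits directly on a reacting atom, C1, the carbon that takes on the new bond to C8, and next to C7, the carbon that bonds to S6. Each product holds a five-membered isothiazole ring. Its ring runs C8, N5, S6, C7, C1, with the aldehyde-bearing benzene ring on C8, the halogen on C1 and the hydrogen on C7.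

The zero of both barriers is the separated molecules; the kind of energy and the medium stay the same throughout: electronic energy, in the gas phase; which barrier is the lower is said only for gaps over 1.0 kcal/mol; the energies at both levels rest on the geometries optimised at B3LYP-D3(BJ)/def2-SVP.

At M06-2X/def2-TZVP the calculation gives 13.1 kcal/mol for the bromo member and 14.4 kcal/mol for the chloro member: the bromo member has the lower barrier, by 1.3 kcal/mol.

At ωB97M-V/def2-TZVP, the bromo member has a barrier of 10.7 kcal/mol and the chloro member one of 12.1 kcal/mol: the two lie 1.4 kcal/mol apart, and the bromo member has the lower barrier.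

The barriers move by -2.4 kcal/mol for the bromo member and by -2.3 kcal/mol for the chloro member between M06-2X/def2-TZVP and ωB97M-V/def2-TZVP; the gap, the chloro member's barrier less the bromo member's, goes from +1.3 kcal/mol to +1.4 kcal/mol: a move of 0.1 kcal/mol.

Over 394 counted pairs, made of 307 reactions of this class, a single barrier moves by a median of 1.9 kcal/mol, the gap of a pair by a median of 0.1 kcal/mol, signs left aside; eight of ten gaps stay within 0.4 kcal/mol; 146 of the pairs have a gap that is called at M06-2X/def2-TZVP: at ωB97M-V/def2-TZVP the order is kept in 120 of these, turned round in none and too close to call in 26; this pair is among those counted.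

With a further pair of the class in view, the gap at M06-2X/def2-TZVP carries over to ωB97M-V/def2-TZVP as it is, within 0.4 kcal/mol in eight cases of ten; a single barrier is another matter: its median move, 1.9 kcal/mol, is at least twice the gap's, 0.1 kcal/mol; what is counted is what the change of level does to a pair's gap, not the error of either level.

With 0.1 kcal/mol, the move of this pair's gap lies within the allowance of 0.4 kcal/mol; the bromo member has the lower barrier at M06-2X/def2-TZVP and at ωB97M-V/def2-TZVP alike: the order holds.

How often such an estimate holds was counted on some computed cases of the class; for further cases it may hold less often.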